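`Br[C:4]#[N+:5][O-:8].O=C[C:7](Cl)=[CH2:3]`

Both reactions use the same reagent, `[O-:8][N+:5]#[C:4]Br`, and in both it adds across the carbon-carbon double bond of an alkene with an aldehyde group on C7. C4, the carbon that bears the bromine, joins the methylene end C3, and O8 joins C7. In the same step C4-N5 drops to a double bond and C3-C7 drops to a single bond. The product holds a ring of five atoms: C7, O8, N5, C4 and C3.

One thing differs: the second group on C7. In `[CH2:3]=[C:7](Cl)C=O` it is a chloro group, and in `[CH2:3]=[C:7](C=O)CC` it is an ethyl group. C7 gains a bond in this reaction, which puts the varied group right on a reacting atom. What does swapping one group for the other do to the barrier? Does the new bond at C7 respond to the swap, or the new bond at the other end of the double bond?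

The level is ωB97M-V/def2-TZVP//B3LYP-D3(BJ)/def2-SVP in the gas phase and the energies are given in electronic energy, unless something else is named; a barrier is counted from the separated molecules. For this swap, from the chloro member to the ethyl member the barrier in electronic energy above the separated molecules at ωB97M-V/def2-TZVP//B3LYP-D3(BJ)/def2-SVP in the gas phase goes up by 1.6 kcal/mol, from 7.9 kcal/mol to 9.5 kcal/mol.

Now the two transition states. The chloro member shows lengths of 2.18 Å for C4-C3 and 2.55 Å for O8-C7 at the transition state of the chloro member, and the ethyl member shows lengths of 2.25 Å for C4-C3 and 2.52 Å for O8-C7 at the transition state of the ethyl member. The bond orders are of Wiberg's kind, in the IAO basis, at B3LYP-D3(BJ)/def2-SVP. How does the bond at C7 compare between the two, and how far has it come? The two members are about the same in the O8-C7 distance, the share of its change in bond order that C4-C3 has made and the share of its change in bond order that O8-C7 has made, all at the transition state.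

The distance left to compare is C4-C3: C4-C3 at the transition state of the ethyl member, 2.25 Å, is longer than that bond at the transition state of the chloro member, 2.18 Å. Within the chloro member, which of the two new bonds has come further? At the transition state of the chloro member, C4-C3 is further along than O8-C7. Where on the path do these two saddle points stand? The transition state is early in both members.

And where does the step end? The reaction energy in electronic energy between the separate, relaxed molecules of the two sides at ωB97M-V/def2-TZVP//B3LYP-D3(BJ)/def2-SVP in the gas phase for the ethyl member, -55.9 kcal/mol, is higher than that for the chloro member, -57.5 kcal/mol.

The same optimised structures also carry a second pair of barriers: the barrier in electronic energy above the separated molecules at B3LYP-D3(BJ)/def2-SVP in the gas phase for the chloro member, 2.3 kcal/mol, is lower than that for the ethyl member, 4.2 kcal/mol.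

And the C4-C3 distance at the transition state: does it go along with the barrier here?

In this pair the lower barrier in electronic energy above the separated molecules at ωB97M-V/def2-TZVP//B3LYP-D3(BJ)/def2-SVP in the gas phase goes with the shorter C4-C3 distance at the transition state.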